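In `C[N:8]([CH:9]=O)[CH:1](N)[OH:5]>>C/[N:8]=[CH:1]\N.O=[CH:9][OH:5]`, where C9-O5 is made, N8-C9 and C1-O5 are broken and C1-N8 becomes a double bond, which structures and which barrier belong to the step?

A class means here the same pattern of bonds that form, break or change their order, between the same elements; its members are steps of two public data sets, computed anew.

The reactant, `C[N:8]([CH:9]=O)[CH:1](N)[OH:5]`, is one neutral open-chain molecule. Its central carbon, C1, bears one hydrogen, an amino group, the hydroxyl oxygen O5 and the nitrogen N8. N8 is an amide nitrogen: it carries a methyl group, C1 and the formyl carbon C9. C9 bears one hydrogen and a doubly bonded oxygen. The four reacting atoms lie along one chain, running from O5 through C1 and N8 to C9, and the two ends of this chain, O5 and C9, are the atoms that become bonded.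

One bond forms and two break. C9-O5 forms. N8-C9 breaks. C1-O5 breaks. C1-N8 rises to a double bond. The list of changing bonds holds no bond to hydrogen: the hydroxyl hydrogen remains on O5, and the hydrogens on C1 and C9 remain on their carbons. The amino group remains on C1, the methyl group on N8 and the doubly bonded oxygen on C9. At the saddle point, C1, N8, C9 and O5 form a ring of four atoms.

One molecule gives two neutral open-chain molecules. The amidine `C/[N:8]=[CH:1]\N` has the new double bond between C1 and N8, and the formic acid `O=[CH:9][OH:5]` has O5 on C9 in the place of N8.

Barriers from the minimum at the reactant end of the path, in electronic energy, in the gas phase, on geometries optimised at B3LYP-D3(BJ)/def2-SVP.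

-2.6 kcal/mol: by so much this step's barrier moves from M06-2X/def2-TZVP, 49.7 kcal/mol, to ωB97M-V/def2-TZVP, 47.1 kcal/mol.

Its class, 143 steps computed alike, has a median of -3.2 kcal/mol for that change, with eight of ten from -3.8 kcal/mol to -2.0 kcal/mol: this step lies inside that span.

In eight of ten or more of these steps the class's median, added to the barrier at M06-2X/def2-TZVP, gave the barrier at ωB97M-V/def2-TZVP to within 1.2 kcal/mol: on a next step of the class computed alike allow for that much.

For this step too the sum came within the allowance: 46.5 kcal/mol, 0.6 kcal/mol from its barrier at ωB97M-V/def2-TZVP; with nothing added the two barriers lie 2.6 kcal/mol apart; this step is itself among the 143 steps counted.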